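The bonds to be made and broken are read from the step as drawn, `CC[CH:4](CC)[CH2:7][S@+:5](C)[CH2-:2]>>C[S:5][CH3:2].CC[C:4](CC)=[CH2:7]`: H4-C2 forms, H4-C4 breaks and C7-S5 breaks. The step drawn here, read from left to right, is an alpha',beta elimination of a free sulfonium ylide over five centres, the ylide carbon taking the beta hydrogen, giving an alkene and a sulfide. The left side is a single molecule, `[CH2-:2][S@@+:5](C)[CH2:7][CH:4](CC)CC`, with a formal positive charge on the sulfur S5 and a formal negative charge on the methylene carbon C2. S5 is drawn as a stereocentre, and a methyl group sits on it beside C2 and C7. C7 is a methylene carbon that links S5 to C4, and C4 carries H4 and two ethyl groups. The right side holds two molecules. One is dimethyl sulfide, `C[S:5][CH3:2]`, in which S5 has no formal charge and C2, now bearing the former H4, is a methyl group. Its two methyl groups are alike, and S5 is no stereocentre there. The other is the alkene `[CH2:7]=[C:4](CC)CC`. C4-C7 rises to a double bond, with C7 as a terminal methylene carbon and C4 bearing no hydrogen. Both reaction energies are taken between the separate, relaxed molecules of the two sides, the reactant side's energy being taken off the product side's; the class is one in which one molecule becomes two; geometries, harmonic frequencies and energies are all computed at B3LYP-D3(BJ)/def2-SVP in the gas phase. This step's reaction energy is -33.4 kcal/mol in electronic energy and -34.6 kcal/mol with zero-point energy: a correction of -1.2 kcal/mol. Zero-point energy is what vibrations hold even at absolute zero; where one molecule splits, some of its vibrations turn into translation and rotation of the two parts, which takes from the product side's zero-point energy. Over 8,144 computed steps of every class in which one molecule becomes two (up to 24 non-hydrogen atoms), the corrections centre on a median of -3.8 kcal/mol, with four in five between -5.0 kcal/mol and -2.4 kcal/mol; where no class is known, take 3.8 kcal/mol off the electronic reaction energy and keep a margin of 1.4 kcal/mol. Among 50 counted steps of this class the median correction is -1.2 kcal/mol; -1.7 kcal/mol to -1.0 kcal/mol holds four in five; this step lies inside that range. To estimate the reaction energy with zero-point energy of a further step of this class, take 1.2 kcal/mol off its electronic reaction energy and allow 0.5 kcal/mol, as far as that range reaches from the median; a margin here is on the correction alone, not on the reaction energy's own accuracy. For this step the count of molecules alone leads to -37.2 kcal/mol, the calculation to -34.6 kcal/mol: a gap of 2.6 kcal/mol, outside the count's margin of 1.4 kcal/mol. The class's rule on this step: -33.4 kcal/mol less 1.2 kcal/mol gives -34.6 kcal/mol, which is the computed value to the tenth; the nearer estimate is the class's.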